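What does this step do to ethyne and methylboron dibromide, and how high is its barrier?

Start with what is drawn: `[CH:2]#[CH:6].C[B:3](Br)[Br:5]>>C[B:3](Br)/[CH:2]=[CH:6]\[Br:5]`. Boron, B3, carries a methyl group and two bromine atoms, and one of those bromines is Br5, the atom that changes partners. Each alkyne carbon, C2 and C6, carries one hydrogen. The step drawn here, read from left to right, is a haloboration of an alkyne, boron and the halogen adding to one side over four centres. Ethyne supplies the triple bond between C2 and C6, and methylboron dibromide supplies the boron and the bromine. C2-B3 forms at one end of the alkyne. C6-Br5 forms at the other end, and B3-Br5 breaks. C2-C6 drops to a double bond. In the product, C2 bears the boron, which now holds the methyl group and one bromine, C6 bears Br5, and boron and Br5 stand on the same side of the new double bond.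

Counted from the separated molecules: electronic energies, gas phase, geometries from B3LYP-D3(BJ)/def2-SVP throughout. Between B3LYP-D3(BJ)/def2-SVP and ωB97M-V/def2-TZVP this step's barrier moves by +2.6 kcal/mol: from 12.1 kcal/mol to 14.7 kcal/mol. Of its class 87 steps are computed alike: for them that move has a median of +4.5 kcal/mol, and eight of ten lie between +3.1 kcal/mol and +5.2 kcal/mol: this step lies under the lower end of that span. For a next step computed alike, put the ωB97M-V/def2-TZVP barrier at the B3LYP-D3(BJ)/def2-SVP barrier plus the class's median, allowance 1.4 kcal/mol: for eight of ten or more of the counted steps the allowance was enough. Left as it stands, this step's 12.1 kcal/mol at B3LYP-D3(BJ)/def2-SVP lies 2.6 kcal/mol from its barrier at ωB97M-V/def2-TZVP; once the median is added the distance is 1.9 kcal/mol (the sum: 16.6 kcal/mol): outside the allowance. The 87 steps counted include this step.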